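The bonds to be made and broken in `FC(F)(F)O[C:1]1=[C:2](Cl)[C@H:7]2CC[C@@H:6]1[C:4]2=[O:9]>>[O+:9]#[C-:4].FC(F)(F)O[C:1]1=[CH:6]CC[CH:7]=[C:2]1Cl` are these: C7-C4 and C6-C4 break, and no new bond joins two atoms that start apart. The other four changes are changes of order. C7-C2 rises to a double bond, C1-C6 rises to a double bond, and C2-C1 drops to a single bond. C4-O9, the carbonyl double bond of the ketone, rises to the triple bond of carbon monoxide. Reading the reactant from its labels, C1 carries the trifluoromethoxy group and C2 the chlorine, and these two carbons share the one carbon-carbon double bond. C2 is joined to C7, C1 is joined to C6, and C7 and C6 are linked through two methylene carbons, which gives a six-membered ring. The carbonyl carbon C4 spans that ring as a bridge of a single atom between C7 and C6. Cutting both bonds to C4 releases the bridge as carbon monoxide, and the six-membered ring stays. C7 and C6 each keep their one hydrogen, so no hydrogen moves. Each of them is left one bond short, and the ring supplies that bond. Three electron pairs are redistributed in this count: those of the two breaking bonds and the one between C1 and C2. The drawn product is a cyclohexadiene in which C6, C1, C2 and C7 form the conjugated chain, with the two substituents on its inner carbons C1 and C2. The two breaking bonds have different neighbours: C7 stands beside the chlorine-bearing C2, and C6 stands beside C1 with the trifluoromethoxy group. C7 and C6 are stereocentres in the ketone, and neither is one in the diene.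

Energies are electronic, at B3LYP-D3(BJ)/def2-SVP; the barrier is counted from the minimum at the reactant end of the path; each number in a solvent rests on single points at the gas-phase geometries and is set against the gas phase; 0.5 kcal/mol or less counts as about the same. The calculation finds for this loss of carbon monoxide a barrier of 33.5 kcal/mol in the gas phase. For acetonitrile, the conductor-like model raises the barrier by 0.9 kcal/mol; SMD raises it by 2.2 kcal/mol. For toluene, the conductor-like model raises the barrier by 0.5 kcal/mol; SMD raises it by 1.8 kcal/mol: the first counts as about the same as in the gas phase. In the conductor-like model the barrier comes out about the same in acetonitrile and in toluene: 0.4 kcal/mol apart. The charges are IAO charges. The labelled atoms are C1, C2, C4, C6, C7 and O9 as drawn: at them C7-C4 and C6-C4 break, C7-C2 and C1-C6 rise to double bonds, C2-C1 drops to a single bond, and C4-O9 rises to a triple bond. At the transition state the labelled atoms bear 0.42 e less charge, signs aside, than at the reactant end of the path. Take 100 steps computed alike whose labelled atoms bear over 0.10 e less charge, signs aside, at the transition state: acetonitrile in the conductor-like model lowers the barrier in 31 of them, leaves it about the same in 36 and raises it in 33; this step is among the 33 with the higher barrier; in SMD acetonitrile raises this step's barrier.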